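In the reaction `C=[C:2](/[CH:4]=[CH:3]\C)[NH:9]C>>C=[C:2]1[CH-:4][C@@H:3](C)[N@@H+:9]1C`, a methylamino group sits on C2, beside a methylene end on that same carbon, while C3 carries a methyl group and one hydrogen, and C4, between C2 and C3, carries one hydrogen. A class here gathers steps in which the same bonds change; in this step a carbon-nitrogen bond forms and a carbon-carbon double bond becomes a single bond; its fellow members are steps that start from one molecule, from a public data set, recomputed here. Of a structure only the changing bonds, and which of them have an atom in common, decide on membership; 10 non-hydrogen atoms is the largest member's size. The reactant is an open-chain diene with no formal charge on any atom. Its two double bonds are the one to the methylene end and C4-C3, joined through the single bond C2-C4. N9 is an amine nitrogen, bonded to C2, to its own methyl group and to one hydrogen. Along the chain, C2 and C4 stand between N9 and C3. In the step, N9-C3 forms and C4-C3 drops to a single bond. The product holds a four-membered ring made of N9, C2, C4 and C3, with N9 and C4 opposite each other. N9 now bears four groups, namely C2, C3, its methyl group and its hydrogen, along with a positive formal charge. C3 is now a saturated carbon bonded to N9, and both C3 and N9 are drawn as stereocentres. C4 bears a negative formal charge, and the methylene end on C2 stands outside the ring. Gas phase, electronic energies, barriers from the minimum at the reactant end of the path; the geometries come from B3LYP-D3(BJ)/def2-SVP. From B3LYP/def2-SVP to B3LYP-D3(BJ)/def2-SVP this step's barrier goes from 65.3 kcal/mol to 65.0 kcal/mol: by -0.3 kcal/mol. In its class, 96 steps computed alike, the same change comes to -0.4 kcal/mol in the median and to between -1.3 kcal/mol and +0.4 kcal/mol in eight of ten: this step lies inside that span. The class's median move is small, -0.4 kcal/mol, so it is the allowance that counts; take the barrier at B3LYP/def2-SVP of a next step computed alike and add the median of its class; the barrier at B3LYP-D3(BJ)/def2-SVP should lie within 0.9 kcal/mol of that: of the steps counted, eight of ten or more bear that out. On this step itself the barrier at B3LYP/def2-SVP lies 0.3 kcal/mol from the one at B3LYP-D3(BJ)/def2-SVP; the median added brings it to 64.9 kcal/mol, 0.1 kcal/mol away: within the allowance. This step is one of the 96 steps counted.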